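`CC(C)[C:3]#[N+:1][O-:2].Fc1cc(F)cc([C:9]#[N:6])c1`

I start with the ring: five atoms, C3, N1, O2, C9 and N6. I write the step out as drawn: `CC(C)[C:3]#[N+:1][O-:2].Fc1cc(F)cc([C:9]#[N:6])c1>>CC(C)[c:3]1[n:1][o:2][c:9](-c2cc(F)cc(F)c2)[n:6]1`. As drawn, from left to right, this step is a 1,3-dipolar cycloaddition of a nitrile oxide to a cyano group.

I take the left partner. In `CC(C)[C:3]#[N+:1][O-:2]`, C3 carries the isopropyl group and a triple bond to N1. N1 carries O2. N1 is drawn positive and O2 negative. That makes a chain of three atoms, with C3 at one end and O2 at the other.

Now the right partner. In `[N:6]#[C:9]c1cc(F)cc(F)c1`, C9 carries the benzene ring with its two fluorine atoms, and a triple bond joins C9 to N6. That gives me a pair of neighbouring atoms.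

Then the product. In `CC(C)[c:3]1[n:1][o:2][c:9](-c2cc(F)cc(F)c2)[n:6]1`, C3 is bonded to N6 and O2 is bonded to C9. So two bonds form: C3-N6 and O2-C9. The isopropyl group is still on C3. The benzene ring is still on C9. N1 still links C3 to O2. I go round the new ring from C3 to N1, to O2, to C9, to N6, and back to C3. That is the ring I began with.

That is all the structures give me. The rest needs the calculation. Now I need the terms of the numbers. The level is B3LYP-D3(BJ)/def2-SVP in the gas phase, the energies are given in electronic energy and a barrier is counted from the complex of the two partners, unless something else is named. For the bonds I add one more convention. The charges are IAO charges and the bond orders are of Wiberg's kind, in the IAO basis.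

I take the path as a whole. Along the path the bonds change in one stage.

I walk it from the reactant side. The two bonds to watch are C3-N6 and O2-C9. At 2% of the stretch of the path in which the bonds change, the electronic energy at B3LYP-D3(BJ)/def2-SVP in the gas phase is 11.8 kcal/mol above the complex of the two partners, with C3-N6 at 2.40 Å (bond order 0.06), O2-C9 at 2.53 Å (0.07).

Where does the transition state lie? The transition state is reached at 33% of the stretch of the path in which the bonds change. How far have the bond changes come there? Judged by how far the bond changes have come at the transition state, 22% on average (under 40% early, over 60% late), the transition state is early; the per cent of the stretch says where it lies on the way, which is another measure. How high is the barrier? The calculation arrives at a barrier that comes to 17.7 kcal/mol in electronic energy above the complex of the two partners at B3LYP-D3(BJ)/def2-SVP in the gas phase. Right beside it I set a barrier that comes to 18.8 kcal/mol in electronic energy above the complex of the two partners at ωB97M-V/def2-TZVP//B3LYP-D3(BJ)/def2-SVP in the gas phase.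

Now I look at C3-N6 and O2-C9 again, on the product side of the transition state. At 50% of the stretch of the path in which the bonds change, the electronic energy at B3LYP-D3(BJ)/def2-SVP in the gas phase is 12.8 kcal/mol above the complex of the two partners, with C3-N6 at 1.83 Å (bond order 0.60), O2-C9 at 2.05 Å (0.41). At 50% of that stretch the path is not yet at its end: the energy there lies 62.4 kcal/mol above the minimum at the product end of the path. For the whole step I note a -49.6 kcal/mol reaction energy in electronic energy between the minima at the two ends of the path at B3LYP-D3(BJ)/def2-SVP in the gas phase.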